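Start with the two molecules as drawn. In `CO[c:9]1o[cH:5][cH:4][cH:2]1` the methoxy group sits on C9, next to the ring oxygen; C5 is the other carbon beside that oxygen and carries a hydrogen, and C2 and C4 lie between them. In `O=C(C(F)(F)F)[CH:1]=[CH2:3]` the carbonyl group, itself bonded to the trifluoromethyl group, sits on C1, while C3 is the methylene end.

Which bonds change? The product `CO[C@@:9]12O[C@@H:5]([CH:4]=[CH:2]1)[C@@H:1](C(=O)C(F)(F)F)[CH2:3]2` gives the answer. C9-C3 forms and C5-C1 forms. C9-C2 drops to a single bond, C4-C5 drops to a single bond, and C3-C1 drops to a single bond. C2-C4 rises to a double bond. The methoxy-bearing carbon is thus joined to the methylene end, and the oxygen of the five-membered ring becomes a bridge in the bicyclic product.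

What is the shape at the saddle point? The reacting atoms form a ring of six atoms there, the approach is endo, and the enone is s-cis. This geometry, like those of the minima on both sides, was optimised at B3LYP-D3(BJ)/def2-SVP; every other level named below is a single point on those geometries.

How high is the barrier, and how far does the number depend on the level that evaluates it? A convention comes before any energy: unless something else is named, an energy here is an electronic energy at B3LYP-D3(BJ)/def2-SVP in the gas phase, and a barrier is counted from the separated molecules.

What does keeping the name of the method and exchanging only the basis set do? In electronic energy in the gas phase, the change from B3LYP-D3(BJ)/def2-SVP to B3LYP-D3(BJ)/6-31G(d)//B3LYP-D3(BJ)/def2-SVP moves the barrier, counted from the separated molecules, by 0.9 kcal/mol, which counts as about the same.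

What happens with the next level, on that second basis set? In electronic energy in the gas phase, the change from B3LYP-D3(BJ)/def2-SVP to M06-2X/6-31G(d)//B3LYP-D3(BJ)/def2-SVP raises the barrier, counted from the separated molecules, by 1.4 kcal/mol.

Two levels with the triple-zeta basis set remain. For one of them, in electronic energy in the gas phase, the change from B3LYP-D3(BJ)/def2-SVP to PBE0-D3(BJ)/def2-TZVP//B3LYP-D3(BJ)/def2-SVP moves the barrier, counted from the separated molecules, by 0.5 kcal/mol, which counts as about the same.

For the other, in electronic energy in the gas phase, the change from B3LYP-D3(BJ)/def2-SVP to ωB97X-D/def2-TZVP//B3LYP-D3(BJ)/def2-SVP raises the barrier, counted from the separated molecules, by 7.5 kcal/mol.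

Which barriers stand behind these shifts? In the same order of levels, on the geometries optimised at B3LYP-D3(BJ)/def2-SVP, the saddle point's and those of the minima on both sides, the barrier in electronic energy above the separated molecules in the gas phase comes to 7.8 kcal/mol at B3LYP-D3(BJ)/def2-SVP, 6.9 kcal/mol at B3LYP-D3(BJ)/6-31G(d), 9.2 kcal/mol at M06-2X/6-31G(d), 8.2 kcal/mol at PBE0-D3(BJ)/def2-TZVP and 15.3 kcal/mol at ωB97X-D/def2-TZVP.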